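Let me set out the fork. There is one starting structure, `C/[CH:5]=[CH:8]/[CH2:1][O:2]/[CH:6]=[CH:3]/c1ccoc1`, and two rival paths from it. I read the chain atom by atom. C5 carries the methyl group and is double-bonded to C8. C8 is joined to C1, and C1 to O2, and O2 to C6. C6 is double-bonded to C3, and C3 carries the furan ring. C5 and C3 are the two ends of this chain of six atoms.

Now the bonds. C3-C5 forms. O2-C1 breaks. C6-O2 rises to a double bond and C1-C8 rises to a double bond. C3-C6 drops to a single bond and C8-C5 drops to a single bond. Both paths make exactly these changes. I commit to that and look for what differs.

What differs is the name of the transition state. On both paths the reacting atoms form a ring of six atoms. On one path that ring is a boat, on the other a chair. The products differ too. The boat path leads to `[CH2:1]=[CH:8][C@H:5](C)[C@@H:3]([CH:6]=[O:2])c1ccoc1` and the chair path leads to `[CH2:1]=[CH:8][C@H:5](C)[C@H:3]([CH:6]=[O:2])c1ccoc1`. I compare the two and see the same atoms joined in the same way, with the arrangement at C3 reversed.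

That leaves open questions, and I write them down. How long are the forming and the breaking bond at each transition state? How far have they come? What barrier does each path have? Which of the two bonds has gone further at each saddle point? I take them in that order.

I need a yardstick for progress before I walk either path. The bond orders are of Wiberg's kind, in the IAO basis, at B3LYP-D3(BJ)/def2-SVP.

I walk the boat path now. Its saddle point has C3-C5 at 2.55 Å and O2-C1 at 2.11 Å at the boat transition state. On average the two forming and breaking bonds stand at 46% of their change in bond order.

I walk the chair path the same way. Its saddle point has C3-C5 at 2.46 Å and O2-C1 at 2.05 Å at the chair transition state. On average the two forming and breaking bonds stand at 46% of their change in bond order.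

Both geometries stand in front of me, and the next thing I need is energy. The level is ωB97M-V/def2-TZVP//B3LYP-D3(BJ)/def2-SVP in the gas phase and the energies are given in electronic energy, unless something else is named; a barrier is counted from the reactant at its lowest located minimum. I take both barriers at once. From the boat path to the chair path the barrier in electronic energy above the reactant at its lowest located minimum at ωB97M-V/def2-TZVP//B3LYP-D3(BJ)/def2-SVP in the gas phase goes down by 4.1 kcal/mol, from 34.6 kcal/mol to 30.5 kcal/mol. On the verdict, the chair path is favoured over the boat path, of the paths computed.

Next comes the product side of each path. The reaction energy in electronic energy between the separate, relaxed molecules of the two sides at ωB97M-V/def2-TZVP//B3LYP-D3(BJ)/def2-SVP in the gas phase on the boat path, -13.6 kcal/mol, and that on the chair path, -13.5 kcal/mol, are about the same.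

I go back to the saddle points, one question at a time. Where does each one stand along its path? The transition state is central in both paths. How evenly do the forming and the breaking bond change? The synchronicity at the boat transition state, 0.51, is smaller than that at the chair transition state, 0.59. Which bond has gone further on the boat path? At the boat transition state, O2-C1 is further along than C3-C5. I put the same question to the chair path. At the chair transition state, O2-C1 is further along than C3-C5. Now I set the breaking bond side by side. O2-C1 at the boat transition state, 2.11 Å, is longer than that bond at the chair transition state, 2.05 Å.

The calculation holds a second pair of barriers, and I place them here. The barrier in electronic energy above the reactant at its lowest located minimum at B3LYP-D3(BJ)/def2-SVP in the gas phase on the boat path, 27.1 kcal/mol, is higher than that on the chair path, 24.5 kcal/mol.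

Does the barrier go along with the C3-C5 distance at the transition state?

In this pair the lower barrier in electronic energy above the reactant at its lowest located minimum at ωB97M-V/def2-TZVP//B3LYP-D3(BJ)/def2-SVP in the gas phase goes with the shorter C3-C5 distance at the transition state.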